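I start with what is drawn: `C[CH:7]=[O:9].N/[CH:2]=[CH:8]/O>>C[CH:7]1[O:9][CH:8](O)[CH:2]1N`. C7 is a carbonyl carbon. It carries a methyl group and a hydrogen, and O9 is its oxygen. C2 and C8 are the two ends of a carbon-carbon double bond. C2 carries the amino group. C8 carries the hydroxyl group. Each of these groups stays on its carbon in the product.

Now the changes. C7-C2 forms. O9-C8 forms. C8-C2 drops to a single bond. C7-O9 drops to a single bond. I check the product: O9 links C7 and C8, and C2 links them as well. The drawn product has a four-membered ring with one oxygen in it.

I move on to the saddle point. There, the reacting atoms C7, O9, C8 and C2 form a ring of four atoms. That saddle point and the minima on both sides were optimised at B3LYP-D3(BJ)/def2-SVP, in the gas phase. Every other level here is a single point on those geometries. Those levels are B3LYP/def2-SVP, M06-2X/def2-TZVP and ωB97M-V/def2-TZVP, and I take them in that order.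

Two questions are open. How high is this barrier? How far does the number differ from level to level?

I fix my convention now: barriers are counted from the separated molecules; unless something else is named they are given in electronic energy, in the gas phase, at B3LYP-D3(BJ)/def2-SVP.

I want the shifts in hand, one at a time. Set against B3LYP-D3(BJ)/def2-SVP, B3LYP/def2-SVP//B3LYP-D3(BJ)/def2-SVP raises the barrier, counted from the separated molecules, by 4.8 kcal/mol, both in electronic energy in the gas phase. I write that down and go on. Set against B3LYP-D3(BJ)/def2-SVP, M06-2X/def2-TZVP//B3LYP-D3(BJ)/def2-SVP raises the barrier, counted from the separated molecules, by 1.2 kcal/mol, both in electronic energy in the gas phase. One shift remains. Set against B3LYP-D3(BJ)/def2-SVP, ωB97M-V/def2-TZVP//B3LYP-D3(BJ)/def2-SVP moves the barrier, counted from the separated molecules, by 0.5 kcal/mol, which counts as about the same, both in electronic energy in the gas phase.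

Now I turn to the barriers themselves, in the same order. My starting point is the geometry's own level, where the calculation gives a 41.1 kcal/mol barrier in electronic energy above the separated molecules at B3LYP-D3(BJ)/def2-SVP in the gas phase. Next on my list comes a 45.9 kcal/mol barrier in electronic energy above the separated molecules at B3LYP/def2-SVP//B3LYP-D3(BJ)/def2-SVP in the gas phase. Then I note a 42.3 kcal/mol barrier in electronic energy above the separated molecules at M06-2X/def2-TZVP//B3LYP-D3(BJ)/def2-SVP in the gas phase. My list closes with a 40.6 kcal/mol barrier in electronic energy above the separated molecules at ωB97M-V/def2-TZVP//B3LYP-D3(BJ)/def2-SVP in the gas phase.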